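In `C[CH:2]=[C:3]=O.C1COC([CH:7]=[O:4])O1>>C[C@H:2]1[C:3](=O)[O:4][C@@H:7]1C1OCCO1`, the bonds to be made are C2-C7 and C3-O4. C2-C3 drops to a single bond, and C7-O4 drops to a single bond. As drawn, from left to right, this step is a [2+2] cycloaddition of a ketene with a carbonyl compound to a beta-lactone.

One reactant, `C[CH:2]=[C:3]=O`, is a ketene: C3 is its central carbon, double-bonded to C2 and to the ketene oxygen, and C2 carries a methyl group and one hydrogen. The other reactant, `[O:4]=[CH:7]C1OCCO1`, is an aldehyde. Its carbonyl carbon C7 is double-bonded to O4 and carries one hydrogen and a five-membered ring, attached through the ring carbon that stands between the two ring oxygens. The product, `C[C@H:2]1[C:3](=O)[O:4][C@@H:7]1C1OCCO1`, contains a four-membered ring made up of C2, C3, O4 and C7, in that order around the ring. Within this ring, C3 is a carbonyl carbon, bonded to the ring oxygen O4 and to C2. C2 bears the methyl group and a hydrogen, and C7 bears a hydrogen and the five-membered ring. C2 and C7 are the two stereocentres of the product, each drawn with a defined configuration.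

The geometries come from B3LYP-D3(BJ)/def2-SVP and stay the same at both levels; a reaction energy is the difference between the separate, relaxed molecules of the two sides; all energies are electronic energies in the gas phase. The reaction energy of this step is -35.1 kcal/mol at B3LYP/def2-SVP, -40.3 kcal/mol at B3LYP-D3(BJ)/def2-SVP: a shift of -5.2 kcal/mol. In this class, with 383 steps counted, the median shift is -5.6 kcal/mol, with eight of ten between -7.2 kcal/mol and -4.3 kcal/mol; this step is among those counted and lies inside that span. As to a further step of the class, the reaction energy at B3LYP-D3(BJ)/def2-SVP is estimated as the one at B3LYP/def2-SVP less 5.6 kcal/mol, allowing 1.6 kcal/mol (how far the span above reaches from its median); it is the shift's spread that the margin measures: how near either level comes to the true value is another matter. For this step the rule yields -35.1 kcal/mol less 5.6 kcal/mol, that is -40.7 kcal/mol; the value computed at B3LYP-D3(BJ)/def2-SVP is -40.3 kcal/mol; the difference, 0.4 kcal/mol, is inside the margin.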